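`O=C(O[CH2:8][C@H:4]1[O:9][CH2:5][C@H:1]([OH:7])[C@@H:6]([OH:3])[C@@H:10]1[OH:2])c1cc(O)c(O)c(O)c1`

The molecule holds a benzene ring and a saturated oxygen ring, joined through an ester: the carbonyl carbon sits on the benzene ring, and its single-bonded oxygen leads to the methylene carbon C8, which sits on C4 of the saturated ring. The benzene ring carries hydroxyl groups on adjacent carbons. The whole structure reads `O=C(O[CH2:8][C@H:4]1[O:9][CH2:5][C@H:1]([OH:7])[C@@H:6]([OH:3])[C@@H:10]1[OH:2])c1cc(O)c(O)c(O)c1`.

The source of the energies and structures is a neural network potential, OrbMol v2.

The atoms that move are those of the saturated ring, C4-C10-C6-C1-C5-O9, while the benzene ring and its ester stay at the far end of the arm on C4.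

The step is a tetrahydropyran ring leaving its chair.

Around that ring, O9 bears no group and C5 is a bare methylene carbon. The remaining ring carbons all carry substituents: C1 holds the hydroxyl oxygen O7, C6 holds O3, C10 holds O2, and C4 holds the ester arm through C8. Substituted carbons therefore follow one another along the chain from C4 to C1, and each group has a neighbour on the adjacent carbon. The drawing assigns a configuration to each of these centres, yet it gives no ring shape.

Which way do the groups point in the chair where the path begins? Is that chair the lowest form of the ring? What form does the ring reach, and how does its pucker run along the way? What does the step cost?

C8 on C4 is axial, O2 on C10 is axial, O3 on C6 is axial and O7 on C1 is axial in the starting chair. The path starts from this chair, which need not be the lower one.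

The potential approximates ωB97M-V with def2-TZVPD.

The ring starts as a chair and ends as a twist-boat. The total pucker of the ring reads 0.52 Å in the transition state, against 0.53 Å in the chair and 0.72 Å in the twist-boat.

Gas-phase electronic energy is meant, measured from the first minimum.

The ring crosses a barrier of 8.9 kcal/mol.

A single initial conformer stands behind the barrier.

Counted from the start, the final form is 5.5 kcal/mol higher. The twist-boat is held in its well by 3.4 kcal/mol for the reverse step.

This is the first leg of a ring inversion; the way on to the other chair was not computed.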